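`O=[C:5]1[CH:8]=[C:3](OC(F)(F)F)[C@H:9]1F`

Fluorine and one hydrogen sit on C9, the one saturated ring carbon of `O=[C:5]1[CH:8]=[C:3](OC(F)(F)F)[C@H:9]1F`, and the carbonyl oxygen sits on its neighbour C5. The trifluoromethoxy group stands on C3, the other neighbour of C9, and is joined to the ring through its oxygen. C8, which lies between C3 and C5, bears one hydrogen. The molecule is a ketone in a four-membered ring of carbon atoms, and that ring also holds one carbon-carbon double bond. The ring carries no further substituent, and each of its carbons takes part in the reaction.

The reaction is a ring opening. C5-C9 breaks, and with it the ring is gone. C5-C8 rises to a double bond, C3-C9 rises to a double bond, and C8-C3 drops to a single bond. No bond forms between atoms that were unbonded in the reactant, and no atom is gained or lost: the product is an isomer of the reactant.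

The product, `O=[C:5]=[CH:8]/[C:3](OC(F)(F)F)=[CH:9]/F`, is an open chain of the same four carbons, in the order C5, C8, C3, C9. C5 keeps its oxygen and, with C8 and the hydrogen on it, makes up the ketene end of the chain. The trifluoromethoxy group stays on C3, now an interior carbon that links the ketene to the alkene. Fluorine and hydrogen stay on C9, which is now the alkene carbon at the end of the chain opposite the ketene. C9 is a stereocentre as drawn in the reactant. In the product it is an alkene carbon, and the arrangement about C3 and C9 is specified in the drawing.

This reaction's class has a card, which rests on 30 reactions of our own computing; each is, as drawn, an electrocyclic ring opening of a cyclobutenone to a vinylketene, and has a path that joins its two ends; all of them are computed here along the path that forms the new stereogenic double bond in the (Z) form, and start from a 4-fluorocyclobutenone with a group at position 3. The level is ωB97M-V/def2-TZVP//B3LYP-D3(BJ)/def2-SVP in the gas phase, the energies are electronic, and a barrier counts from the minimum at the reactant end of the path. From 24.6 kcal/mol to 38.5 kcal/mol run the middle eight tenths of the card's barriers; the median of all is 26.0 kcal/mol. The card's test on itself: each member is left out in turn and given the median of the others; the mean absolute error is 3.0 kcal/mol, and 77% of the estimates lie within two kcal/mol. Left out in its turn, this reaction is given 26.0 kcal/mol. Calculated, the barrier is 25.2 kcal/mol. Among the card's barriers this one lies inside the span that holds eight of ten. The estimate is 0.8 kcal/mol too high; this miss is smaller than the card's mean error, 3.0 kcal/mol. At the saddle point, C5-C9 measures 2.07 Å to 2.12 Å in eight of ten of the card's reactions, 2.10 Å by the card's estimate and 2.11 Å in the calculation. Judged by how far the bond changes have come, the transition state is central.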